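Start with what you can read off the two structures. The first partner is `O=[C:6]=[C:2](F)F`. Its carbon C2 carries two fluorine atoms, and its carbon C6 is double-bonded to both C2 and the oxygen. The second partner is `CC(=O)O[C:4]#[C:5]C(F)(F)F`. Here C4 and C5 share the triple bond. C4 carries the oxygen of an acetoxy group, and C5 carries a trifluoromethyl group. The whole change, drawn with labels, is `O=[C:6]=[C:2](F)F.CC(=O)O[C:4]#[C:5]C(F)(F)F>>CC(=O)O[C:4]1=[C:5](C(F)(F)F)[C:2](F)(F)[C:6]1=O`.

As drawn, from left to right, this step is a [2+2] cycloaddition of a ketene with an alkyne to a cyclobutenone.

Now go through the labels with me. C2 and C5 are the atoms of one new bond, C2-C5, and C6 and C4 are the atoms of the other, C6-C4. Two bonds form. C2-C6 drops to a single bond, and the triple bond C4-C5 ends up as the double bond of the ring. The ring in the drawn product has four members, all of them carbon. In that ring the two fluorines remain on C2, the oxygen remains double-bonded to C6, the acetoxy group remains on C4, and the trifluoromethyl group remains on C5.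

Now to what the structures leave open for you. Where on the path does the transition state lie? The transition state lies at 11% of the stretch of the path in which the bonds change.

Next you want a height, and for that you need the convention: what follows is electronic energy at B3LYP-D3(BJ)/def2-SVP in the gas phase, with each barrier counted from the complex of the two partners, wherever nothing else is named. How high is the transition state? The calculation gives a 13.4 kcal/mol barrier above the complex of the two partners, in electronic energy at B3LYP-D3(BJ)/def2-SVP in the gas phase. Beside it stands a 16.5 kcal/mol barrier above the complex of the two partners, in electronic energy at ωB97M-V/def2-TZVP//B3LYP-D3(BJ)/def2-SVP in the gas phase.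

Now the bonds. Charges are IAO charges and bond orders are Wiberg bond orders in the IAO basis. Which of the two new bonds has come further at the transition state? C6-C4 is further along than C2-C5 at the transition state. How far have they come there? At the transition state the two forming bonds stand, on average, at 20% of their change in bond order; under 40% counts as early and over 60% as late, so it is early; the per cent of the stretch measures something else, the place on the way. And do C2-C5 and C6-C4 change together or one after the other? Along the path C2-C5 lags behind C6-C4. At what place is each of them half changed? C6-C4 is half changed at 16% of the stretch of the path in which the bonds change, and C2-C5 is half changed at 69% of that stretch. The path runs in two stages through a single transition state, with no minimum between them.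

Follow C6-C4 and C2-C5 on along the path: at 25% of the stretch of the path in which the bonds change, the electronic energy at B3LYP-D3(BJ)/def2-SVP in the gas phase is 6.2 kcal/mol above the complex of the two partners, with C2-C5 at 2.80 Å (bond order 0.25), C6-C4 at 1.56 Å (0.77). Keep your eye on C2-C5 once more: at 99% of that stretch the energy is -39.2 kcal/mol, with C2-C5 at 1.66 Å (bond order 0.87), C6-C4 at 1.48 Å (0.95). At 99% of that stretch the path is not yet at its end: the energy there lies 36.2 kcal/mol above the minimum at the product end of the path. For the whole step the computed value is a reaction energy of -75.4 kcal/mol between the minima at the two ends of the path, in electronic energy at B3LYP-D3(BJ)/def2-SVP in the gas phase.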